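Notes to self, reading the drawing first: `CC(C)(c1ccoc1)[C:9]#[CH:8].C[S:4][OH:5]>>CC(C)(c1ccoc1)/[CH:9]=[CH:8]/[S@@:4](C)=[O:5]`. C9 of the alkyne carries a quaternary carbon, and that carbon bears two methyl groups and a furan ring, joined through a ring carbon. C8, the other alkyne carbon, is the terminal one and carries its own hydrogen. On the partner, S4 bears a methyl group and O5, and O5 bears H5. In the product S4 is bonded to C8, the former H5 is bonded to C9, and O5 stays on sulfur. So two bonds form, C9-H5 and C8-S4, and one breaks, O5-H5.

The step drawn here, read from left to right, is a syn addition of a sulfenic acid to an alkyne over five centres, giving the vinyl sulfoxide.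

The saddle point and the minima on both sides were optimised at B3LYP-D3(BJ)/def2-SVP. Every other level here is a single point on those geometries. Two questions for later me: how high is the barrier at the geometry's own level, and how far does the number differ at each of the other levels?

The setting, unless another is named: electronic energy, B3LYP-D3(BJ)/def2-SVP, the gas phase; a barrier is measured from the separated molecules. The calculation gives a barrier of 7.8 kcal/mol in electronic energy above the separated molecules at B3LYP-D3(BJ)/def2-SVP in the gas phase. For the overall step it has a reaction energy in electronic energy between the separate, relaxed molecules of the two sides at B3LYP-D3(BJ)/def2-SVP in the gas phase that comes to -27.4 kcal/mol.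

Now keep the functional and change the basis set: B3LYP-D3(BJ)/def2-TZVP. The saddle point now comes with a barrier of 10.4 kcal/mol in electronic energy above the separated molecules at B3LYP-D3(BJ)/def2-TZVP//B3LYP-D3(BJ)/def2-SVP in the gas phase. The overall step shows a reaction energy in electronic energy between the separate, relaxed molecules of the two sides at B3LYP-D3(BJ)/def2-TZVP//B3LYP-D3(BJ)/def2-SVP in the gas phase that comes to -33.8 kcal/mol. From B3LYP-D3(BJ)/def2-SVP to B3LYP-D3(BJ)/def2-TZVP//B3LYP-D3(BJ)/def2-SVP the barrier, counted from the separated molecules, rises by 2.6 kcal/mol; both barriers are in electronic energy in the gas phase.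

Next, keep that basis set and change the functional: PBE0-D3(BJ)/def2-TZVP. For the same saddle point this single point yields a barrier of 6.9 kcal/mol in electronic energy above the separated molecules at PBE0-D3(BJ)/def2-TZVP//B3LYP-D3(BJ)/def2-SVP in the gas phase. The two sides of the step are separated by a reaction energy in electronic energy between the separate, relaxed molecules of the two sides at PBE0-D3(BJ)/def2-TZVP//B3LYP-D3(BJ)/def2-SVP in the gas phase that comes to -39.1 kcal/mol. From B3LYP-D3(BJ)/def2-SVP to PBE0-D3(BJ)/def2-TZVP//B3LYP-D3(BJ)/def2-SVP the barrier, counted from the separated molecules, moves by 0.9 kcal/mol, which counts as about the same; both barriers are in electronic energy in the gas phase.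

The remaining level changes functional and basis set alike: ωB97X-D/6-311+G(d,p). Here the step has a barrier of 16.7 kcal/mol in electronic energy above the separated molecules at ωB97X-D/6-311+G(d,p)//B3LYP-D3(BJ)/def2-SVP in the gas phase. Its overall balance is a reaction energy in electronic energy between the separate, relaxed molecules of the two sides at ωB97X-D/6-311+G(d,p)//B3LYP-D3(BJ)/def2-SVP in the gas phase that comes to -25.5 kcal/mol. From B3LYP-D3(BJ)/def2-SVP to ωB97X-D/6-311+G(d,p)//B3LYP-D3(BJ)/def2-SVP the barrier, counted from the separated molecules, rises by 8.9 kcal/mol; both barriers are in electronic energy in the gas phase. Outside that comparison, ωB97M-V/def2-TZVP, which benchmarks usually find more accurate, gives this step a barrier of 14.5 kcal/mol and a reaction energy of -32.5 kcal/mol on the same geometries.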